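Start with what is on the page. The diene is `CCS/[CH:5]=[CH:3]/[CH:8]=[CH2:6]`: a chain of four carbons running C5, C3, C8, C6, with an ethylthio group on the end carbon C5 and a bare methylene end at C6. The alkyne is `O=[N+]([O-])[C:1]#[C:4]C(F)(F)F`: C1 carries the nitro group, C4 carries the trifluoromethyl group, and the triple bond joins the two. Both alkyne carbons carry a group, and only one end of the diene does.

Each end of the diene has to find a carbon of the alkyne, and there are two ways to pair them. On the ortho path, drawn as `CCS/[CH:5]=[CH:3]/[CH:8]=[CH2:6].O=[N+]([O-])[C:1]#[C:4]C(F)(F)F>>CCS[C@@H:5]1[CH:3]=[CH:8][CH2:6][C:4](C(F)(F)F)=[C:1]1[N+](=O)[O-]`, C6 bonds to C4 and C5 bonds to C1. The ethylthio carbon then stands next to the nitro carbon in the ring. On the meta path, drawn as `CCS/[CH:5]=[CH:3]/[CH:8]=[CH2:6].O=[N+]([O-])[C:1]#[C:4]C(F)(F)F>>CCS[C@@H:5]1[CH:3]=[CH:8][CH2:6][C:1]([N+](=O)[O-])=[C:4]1C(F)(F)F`, C6 bonds to C1 and C5 bonds to C4. There the ethylthio carbon stands next to the trifluoromethyl carbon.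

Two bonds form on either path, and the product ring has six atoms: C5, C3, C8, C6 and the two alkyne carbons. In both products C3-C5 and C6-C8 drop to single bonds, C1-C4 drops from a triple to a double bond, and C8-C3 rises to a double bond. The paths differ in one thing, which alkyne carbon meets which end of the diene.

From the structures, a forecaster had to say which pairing should be the better one. The forecaster reasoned that the sulfur lone pair would push density through the chain to the far end, C6. It reasoned that the nitro group would polarize the triple bond and make C4 the most electrophilic carbon. The forecaster argued that the trifluoromethyl group would not compete for that role. Pairing C6 with C4 should give the best charge-transfer stabilization, and the meta path would set C6 against the nitro-bearing C1. The forecaster expected that the ortho path would have the lower barrier. The forecaster guessed a size for the gap as well.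

Energies are given in electronic energy at ωB97M-V/def2-TZVP//B3LYP-D3(BJ)/def2-SVP in the gas phase and a barrier is counted from the separated molecules, unless something else is named. The blind forecast that the ortho path would have the lower barrier holds: the barrier in electronic energy above the separated molecules at ωB97M-V/def2-TZVP//B3LYP-D3(BJ)/def2-SVP in the gas phase on the meta path, 7.9 kcal/mol, is higher than that on the ortho path, 4.8 kcal/mol. The ortho path is favoured over the meta path, of the paths computed. As a single figure, the barrier in electronic energy above the separated molecules at ωB97M-V/def2-TZVP//B3LYP-D3(BJ)/def2-SVP in the gas phase of the meta path lies 3.1 kcal/mol above that of the ortho path. On the size of that gap, the blind forecast of 2.5 kcal/mol for the gap by which the ortho path would lie below the other, both barriers taken in electronic energy above the separated molecules at ωB97M-V/def2-TZVP//B3LYP-D3(BJ)/def2-SVP in the gas phase, came out 0.6 kcal/mol too small, which counts as a hit.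

The next thing to look at is how the two saddle points are built. Where do the two new bonds stand, and how much charge sits on the carbons that meet? The bond orders are of Wiberg's kind, in the IAO basis and the charges are IAO charges, at B3LYP-D3(BJ)/def2-SVP.

The ortho path shows lengths of 2.21 Å for C6-C4 and 2.88 Å for C5-C1 at the ortho transition state, and at the ortho transition state, C5-C1 is less advanced than C6-C4. The meta path shows lengths of 2.21 Å for C6-C1 and 2.69 Å for C5-C4 at the meta transition state. The transition state is early in both paths.

Now the charges. For the two ends of the diene, the two paths are about the same in the charge on C6 and the charge on C5, all at the transition state. The alkyne carbons are the place to compare the paths. The ortho path has -0.08 e on C4 at the ortho transition state and 0.01 e on C1. The meta path has 0.02 e on C1 at the meta transition state and -0.13 e on C4.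

The two products are isomers, with the same ring and the nitro and trifluoromethyl groups swapped. The reaction energy in electronic energy between the separate, relaxed molecules of the two sides at ωB97M-V/def2-TZVP//B3LYP-D3(BJ)/def2-SVP in the gas phase on the ortho path, -84.5 kcal/mol, and that on the meta path, -83.9 kcal/mol, are about the same.

A second pair of barriers stands beside the first: the barrier in electronic energy above the separated molecules at B3LYP-D3(BJ)/def2-SVP in the gas phase on the ortho path, -3.7 kcal/mol, is lower than that on the meta path, 1.1 kcal/mol.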